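I read the drawing before anything else: `Br[C:4]([CH:1]=[CH2:9])=[CH2:2].N#Cc1cccc(C[CH:8]=[O:6])c1>>N#Cc1cccc(C[C@@H:8]2[CH2:2][C:4](Br)=[CH:1][CH2:9][O:6]2)c1`. On the diene, the bromine sits on C4, an inner carbon. C4 also carries the methylene end C2. Its other neighbour, C1, carries the methylene end C9. So C2 stands right next to the carbon with the bromine, and C9 stands two bonds away from it. In the other molecule, C8 is an aldehyde carbon, double-bonded to O6. C8 also carries a methylene group, and that group leads to a benzene ring with a cyano group in the meta position.

Now the product side. C2 is bonded to C8, and C9 is bonded to O6. So C2-C8 forms and C9-O6 forms: two new bonds. They close a six-membered ring of O6, C8, C2, C4, C1 and C9. C8-O6 drops to a single bond. C2-C4 and C1-C9 each drop to a single bond. C4-C1 rises to a double bond, and the bromine stays on C4.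

As drawn, from left to right, this step is a hetero-Diels-Alder reaction of a diene with a heterodienophile.

At the saddle point the reacting atoms form a ring of six atoms, and the shape is endo.

Three questions are open for me. How high is the barrier? How far does that number move when I keep the geometries and change the level? Where does the step end in energy?

I fix my convention now: unless the sentence names something else, read every energy as electronic energy at ωB97M-V/def2-TZVP on geometries from B3LYP-D3(BJ)/def2-SVP in the gas phase and every barrier as measured from the separated molecules. For this saddle point, the calculation gives a barrier of 23.7 kcal/mol at ωB97M-V/def2-TZVP//B3LYP-D3(BJ)/def2-SVP in the gas phase, in electronic energy, above the separated molecules.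

Now I hold the geometries still and change the level. Keeping the structures of the saddle point and of the minima on both sides as B3LYP-D3(BJ)/def2-SVP gave them, the barrier in electronic energy above the separated molecules in the gas phase is 16.5 kcal/mol at B3LYP-D3(BJ)/def2-SVP, 20.1 kcal/mol at M06-2X/6-31G(d), 24.2 kcal/mol at M06-2X/def2-TZVP, 20.1 kcal/mol at ωB97X-D/def2-SVP and 23.7 kcal/mol at ωB97M-V/def2-TZVP.

I go through the shifts against the geometry's own level. Taking them in turn, with B3LYP-D3(BJ)/def2-SVP as the reference, M06-2X/6-31G(d)//B3LYP-D3(BJ)/def2-SVP gives a barrier, counted from the separated molecules, that is 3.6 kcal/mol higher, in electronic energy in the gas phase. Next, with B3LYP-D3(BJ)/def2-SVP as the reference, M06-2X/def2-TZVP//B3LYP-D3(BJ)/def2-SVP gives a barrier, counted from the separated molecules, that is 7.7 kcal/mol higher, in electronic energy in the gas phase. And for the third, with B3LYP-D3(BJ)/def2-SVP as the reference, ωB97X-D/def2-SVP//B3LYP-D3(BJ)/def2-SVP gives a barrier, counted from the separated molecules, that is 3.6 kcal/mol higher, in electronic energy in the gas phase.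

That leaves the end of the path. Where does the step lead?

The step shows a reaction energy of -22.1 kcal/mol at B3LYP-D3(BJ)/def2-SVP in the gas phase, in electronic energy, between the minima at the two ends of the path.

The step has a reaction energy of -23.4 kcal/mol at ωB97M-V/def2-TZVP//B3LYP-D3(BJ)/def2-SVP in the gas phase, in electronic energy, between the minima at the two ends of the path.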